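`C[C:9]#[N+:7][S-:4].CO[C@@H](C)[CH:8]=[O:6]`

A methyl group sits on C9 of one molecule, and a carbon carrying a methoxy group, a methyl group and a hydrogen sits next to the aldehyde carbon C8 of the other: `C[C:9]#[N+:7][S-:4].CO[C@@H](C)[CH:8]=[O:6]>>CO[C@@H](C)[C@H:8]1[S:4][N:7]=[C:9](C)[O:6]1`. As drawn, from left to right, this step is a 1,3-dipolar cycloaddition of a nitrile sulfide to a carbonyl group. In the molecule with the methyl group on C9, C9 is triple-bonded to N7 and N7 is bonded to S4, with a formal plus charge on N7 and a formal minus charge on S4. The other molecule is an aldehyde: C8 carries one hydrogen and is double-bonded to O6. The right side of the drawing holds one neutral molecule with a five-membered ring of two carbons, one oxygen, one sulfur and one nitrogen. Two bonds are new there: C9-O6 and S4-C8. The double bond O6-C8 drops to a single bond, and C9-N7, drawn triple on the left, is a double bond on the right. N7 and S4 carry no formal charge in the product. C8 now bears four different groups: its hydrogen, O6, S4 and the carbon with the methoxy group. C9 bears its methyl group, O6 and N7. Electronic energies in the gas phase are used throughout; by reaction energy is meant the difference between the separate, relaxed molecules of the two sides; one set of geometries, optimised at B3LYP-D3(BJ)/def2-SVP, serves both levels. The reaction energy of this step is -36.0 kcal/mol at B3LYP-D3(BJ)/def2-SVP, -33.3 kcal/mol at B3LYP-D3(BJ)/def2-TZVP; the shift is +2.7 kcal/mol. Among the 63 steps counted for this class, the median shift is +2.9 kcal/mol, with eight of ten between +2.2 kcal/mol and +3.5 kcal/mol; among those counted, this step lies inside that span. As to a further step of the class, the class's rule gives its reaction energy at B3LYP-D3(BJ)/def2-TZVP as the one at B3LYP-D3(BJ)/def2-SVP plus 2.9 kcal/mol, with a margin of 0.7 kcal/mol, as far as that span reaches from the median; the margin tells how well the one level can stand in for the other in this class, not how accurate either is. Applied to this step, the rule turns -36.0 kcal/mol into -33.1 kcal/mol (plus 2.9 kcal/mol), where B3LYP-D3(BJ)/def2-TZVP gives -33.3 kcal/mol; 0.2 kcal/mol apart, inside the margin. B3LYP-D3(BJ)/def2-TZVP puts this step's reaction energy too high: on the same geometries ωB97M-V/def2-TZVP gives -43.0 kcal/mol.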